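`CC(=O)OC[CH2:2][C:3](=O)[N:9]=[N+:8]=[N-:4]>>CC(=O)OC[CH2:2][N:9]=[C:3]=O.[N:8]#[N:4]`

`O=[C:3]([N:9]=[N+:8]=[N-:4])[CH2:2]Br>>[N:4]#[N:8].O=[C:3]=[N:9][CH2:2]Br`

Read from left to right, both reactions drawn here are of one class: each is a Curtius rearrangement.

One group on C2 is all that separates the two structures: the acetoxymethyl member carries an acetoxymethyl group there, and the bromo member carries a bromine atom. In the acetoxymethyl member the group is joined to C2 through its own methylene carbon, whose oxygen leads on to an acetyl unit; in the bromo member the bromine is bonded straight to C2. The rest of the drawing is shared. Each molecule is an acyl azide: C2 is a methylene carbon bonded to the carbonyl carbon C3, C3 also bears N9, and N9 starts a chain of three nitrogens that runs through N8 to N4. The bond changes are the same in both reactions. C2-N9 forms, C2-C3 breaks and N9-N8 breaks. C3-N9 rises to a double bond, and N8-N4 rises to a triple bond. The changed group therefore sits directly on C2, an atom that gains one bond and loses another, and none of the group's own bonds is drawn as changing. The products are dinitrogen, made up of N8 and N4, and an isocyanate in which C2 and its group stand on N9.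

The energies at both levels rest on the geometries optimised at B3LYP-D3(BJ)/def2-SVP; two barriers that lie 1.0 kcal/mol or less apart count as too close to call; the numbers compared are electronic energies in the gas phase; either member's barrier starts from the reactant at its lowest located minimum.

The barriers at B3LYP-D3(BJ)/def2-SVP are 36.1 kcal/mol for the acetoxymethyl member and 37.3 kcal/mol for the bromo member; the gap is 1.2 kcal/mol, and the lower barrier is the acetoxymethyl member's.

At B3LYP-D3(BJ)/def2-TZVP the barrier is 31.0 kcal/mol for the acetoxymethyl member and 31.6 kcal/mol for the bromo member, a gap of 0.6 kcal/mol: too close to call.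

Between B3LYP-D3(BJ)/def2-SVP and B3LYP-D3(BJ)/def2-TZVP the two barriers move by -5.1 kcal/mol (the acetoxymethyl member) and -5.7 kcal/mol (the bromo member); the gap between the two, counted as the bromo member's barrier less the acetoxymethyl member's, changes from +1.2 kcal/mol to +0.6 kcal/mol, by 0.6 kcal/mol.

For the 238 pairs counted in this class, which 183 reactions make up, the sizes of the moves have these medians: 5.8 kcal/mol for a barrier, 0.2 kcal/mol for a gap; for eight of ten gaps the move is 0.6 kcal/mol or less; taken over the 100 pairs whose gap is called at B3LYP-D3(BJ)/def2-SVP: the same order at B3LYP-D3(BJ)/def2-TZVP in 85, the other order in none, too close to call in 15; this pair is one of those counted.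

Should a further pair of this class come up, the estimate of the gap at B3LYP-D3(BJ)/def2-TZVP is the gap at B3LYP-D3(BJ)/def2-SVP, to within 0.6 kcal/mol in eight cases of ten; a single barrier is another matter: its median move, 5.8 kcal/mol, is at least twice the gap's, 0.2 kcal/mol; the 0.6 kcal/mol comes from the spread of the gaps' moves and says nothing of the error of either level.

With 0.6 kcal/mol, the move of this pair's gap lies within the allowance of 0.6 kcal/mol; the acetoxymethyl member has the lower barrier at B3LYP-D3(BJ)/def2-SVP; at B3LYP-D3(BJ)/def2-TZVP the two are too close to call.

How often such an estimate holds was counted on some computed cases of the class; for further cases it may hold less often.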